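The one bond that has to break in `C[C@@H:1]1[C:5](=O)[CH:4]=[C:6]1[N+](=O)[O-]>>C/[CH:1]=[C:6](\[N+](=O)[O-])[CH:4]=[C:5]=O` is C1-C5, the ring bond between the methyl-bearing carbon and the carbonyl carbon, and the drawing shows no new bond between atoms previously unconnected. The step drawn here, read from left to right, is an electrocyclic ring opening of a cyclobutenone to a vinylketene. In the reactant, a four-membered ring runs through C1, C5, C4 and C6, with a double bond between C4 and C6. C5 carries the carbonyl oxygen, C4 one hydrogen, C6 the nitro group, and C1, a stereocentre, a methyl group and a hydrogen. C4-C6 drops to a single bond. C1-C6 rises to a double bond, and C4-C5 rises to a double bond. The product is an open chain in which C5, the ketene carbon, bears two double bonds, to C4 and to its oxygen, and C1 is no longer a stereocentre. The geometries come from B3LYP-D3(BJ)/def2-SVP; the barriers, electronic energies in the gas phase, count from the minimum at the reactant end of the path. From M06-2X/def2-TZVP to ωB97M-V/def2-TZVP this step's barrier goes from 24.9 kcal/mol to 26.0 kcal/mol: by +1.1 kcal/mol. In its class the 127 steps computed alike have a median move of +1.0 kcal/mol; eight of ten of those steps lie between +0.6 kcal/mol and +1.5 kcal/mol: this step lies inside that span. The barrier at ωB97M-V/def2-TZVP of a next step computed alike is estimated by its barrier at M06-2X/def2-TZVP with the class's median added, give or take 0.5 kcal/mol: for eight of ten or more of the counted steps the allowance was enough. Before anything is added, this step's two barriers stand 1.1 kcal/mol apart; after the median is added the sum, 25.9 kcal/mol, stands 0.1 kcal/mol away, within the allowance. This step belongs to the 127 steps counted.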